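We begin at the reactant end of the path, with every bond as drawn on the left of this reaction: `[CH:7]#[N+:4][NH-:8].C/[CH:2]=[CH:9]\C1CCCC1>>C[C@@H:2]1[NH:8][N:4]=[CH:7][C@@H:9]1C1CCCC1`. Take the left-hand molecule. C7 carries one hydrogen and a triple bond to N4, N4 bears the positive formal charge, and N8, joined to N4, bears a hydrogen and the negative formal charge. Now the right-hand molecule. C2 and C9 share a double bond, C2 carries a methyl group, and C9 carries a cyclopentyl ring. The step drawn here, read from left to right, is a 1,3-dipolar cycloaddition of a nitrile imine to an alkene.

Which bonds must form? You can read that off the drawing: C7-C9 and N8-C2. And what happens to the multiple bonds you started with? C9-C2 drops to a single bond, and C7-N4, drawn triple on the left, is drawn double on the right. The product as drawn holds a five-membered ring that runs through C2, N8, N4, C7 and C9, with the methyl group still on C2 and the cyclopentyl ring still on C9. The drawing gives you the atoms and the bonds; for everything else you need the calculation.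

For the energies, what follows is electronic energy at B3LYP-D3(BJ)/def2-SVP in the gas phase, with each barrier counted from the complex of the two partners, wherever nothing else is named. For the bonds, the bond orders are of Wiberg's kind, in the IAO basis and the charges are IAO charges.

Look at the pair C7 and C9, and at the pair N8 and C2. How far apart do they stand here? The point at 4% of the stretch of the path in which the bonds change has an electronic energy at B3LYP-D3(BJ)/def2-SVP in the gas phase of 8.6 kcal/mol above the complex of the two partners, with 2.65 Å for C7-C9 (bond order 0.07), 2.70 Å for N8-C2 (0.06).

Where does the transition state lie? The transition state is reached at 31% of the stretch of the path in which the bonds change. How far have the forming bonds come there? At the transition state the two forming bonds stand, on average, at 24% of their change in bond order; under 40% counts as early and over 60% as late, so it is early; the per cent of the stretch measures something else, the place on the way. And how high is it? The calculation gives a barrier of 12.5 kcal/mol at B3LYP-D3(BJ)/def2-SVP in the gas phase, in electronic energy, above the complex of the two partners. Beside that stands a barrier of 13.9 kcal/mol at ωB97M-V/def2-TZVP//B3LYP-D3(BJ)/def2-SVP in the gas phase, in electronic energy, above the complex of the two partners. Along the path the bonds change in one stage.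

Now go to the far side of the transition state and look at C7 and C9, and at N8 and C2, once more. How far apart do they stand now? The point at 75% of the stretch of the path in which the bonds change has an electronic energy at B3LYP-D3(BJ)/def2-SVP in the gas phase of 16.2 kcal/mol below the complex of the two partners, with 1.73 Å for C7-C9 (bond order 0.86), 2.02 Å for N8-C2 (0.71). At 75% of that stretch the path is not yet at its end: the energy there lies 39.8 kcal/mol above the minimum at the product end of the path. The step has a reaction energy of -56.0 kcal/mol at B3LYP-D3(BJ)/def2-SVP in the gas phase, in electronic energy, between the minima at the two ends of the path.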